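A forecaster working from the drawing alone had the structures, the bonds that change, the level and the medium, and it had no number of the calculation: no energy, no distance, no orbital level. The drawing in front of it is the reaction `COC(=O)[N:2]=[N+:7]=[N-:8].Clc1ccc([C:4]#[CH:9])cc1>>COC(=O)[n:2]1[n:7][n:8][cH:9][c:4]1-c1ccc(Cl)cc1`. As drawn, from left to right, this step is a 1,3-dipolar cycloaddition of an azide to an alkyne. Partner A is `COC(=O)[N:2]=[N+:7]=[N-:8]`, which bears N2, N7 and N8, and partner B is `[CH:9]#[C:4]c1ccc(Cl)cc1`, which bears C4 and C9.

In partner A the chain of nitrogens runs N2, N7, N8, with the ester group on N2 and N8 at the free end. In partner B the triple bond joins C4 to C9; C4 carries the chlorinated aryl ring and C9 carries a hydrogen. Two bonds form, N2-C4 and N8-C9. The drawn product contains a five-membered ring of three nitrogens and two carbons. In that ring the ester group and the aryl ring stand on neighbouring atoms, N2 and C4, and C9 keeps its hydrogen beside N8. Three questions arise from these structures: how high the barrier stands, how long the two forming bonds are at the transition state, and where on the path that transition state lies.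

The forecaster reasoned that the ester group on N2 would draw electron density from the azide and lower its empty orbital. It reasoned that the aryl ring on C4 should raise the filled orbital of the alkyne. The forecaster concluded that the main interaction would run from the alkyne into the azide, and it inferred its figure for the barrier from that pairing. The forecaster reasoned that the terminal nitrogen N8 would carry the largest coefficient of the acceptor orbital and that it would approach the terminal carbon C9. That contact should be the more advanced of the two. The forecaster reasoned that the smaller coefficient at N2 should keep the N2-C4 contact longer. It judged that both forming bonds would still be beyond their final lengths and that the alkyne would be only partly bent. The forecaster reasoned that the height of the barrier and the strong exothermicity should nevertheless place the transition state in the middle of the path.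

For the energies, the level is ωB97M-V/def2-TZVP//B3LYP-D3(BJ)/def2-SVP in the gas phase, the energies are given in electronic energy and a barrier is counted from the complex of the two partners, unless something else is named. In the calculation, with the saddle point and the minima on both sides kept as optimised at B3LYP-D3(BJ)/def2-SVP, the barrier in electronic energy above the complex of the two partners in the gas phase comes to 22.3 kcal/mol at B3LYP-D3(BJ)/def2-SVP, 20.3 kcal/mol at B3LYP-D3(BJ)/6-31G(d), 26.6 kcal/mol at M06-2X/6-31G(d), 30.2 kcal/mol at M06-2X/def2-TZVP and 27.3 kcal/mol at ωB97M-V/def2-TZVP. The blind forecast of 21.0 kcal/mol for the barrier in electronic energy above the complex of the two partners at ωB97M-V/def2-TZVP//B3LYP-D3(BJ)/def2-SVP in the gas phase proved 6.3 kcal/mol too low. Past the saddle point comes a reaction energy of -55.5 kcal/mol between the minima at the two ends of the path, in electronic energy at ωB97M-V/def2-TZVP//B3LYP-D3(BJ)/def2-SVP in the gas phase. The path runs in one stage.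

The geometry of the saddle point is the next matter. The optimised structure has N2-C4 measuring 2.30 Å at the transition state. The forecast of 2.30 Å for N2-C4 proved exactly right, which counts as a hit. At the free end of the azide, the same structure shows N8-C9 measuring 2.05 Å. The forecast of 2.15 Å for N8-C9 proved 0.10 Å too long, which counts as a hit. The closed ring has N2-C4 measuring 1.38 Å at the product end of the path and N8-C9 measuring 1.37 Å.

The frontier orbitals of the two partners can be compared as well: the gap from the HOMO of partner A to the LUMO of partner B at B3LYP-D3(BJ)/def2-SVP, 6.8 eV, is larger than the gap from the HOMO of partner B to the LUMO of partner A at B3LYP-D3(BJ)/def2-SVP, 5.1 eV. By bond order is meant the Wiberg bond order in the IAO basis, by charge the IAO charge, at B3LYP-D3(BJ)/def2-SVP. Charge passes between the partners on the way to the saddle point: partner A has taken up 0.10 e of charge at the transition state, and partner B has given up 0.10 e of charge at the transition state.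

The last question concerns the position of the transition state on the path. The calculation assigns the forming bonds a bond order of 0.21 for N2-C4 at the transition state and a bond order of 0.37 for N8-C9. Within the partners, the saddle point has a bond order of 2.13 for N7-N8 and a bond order of 2.47 for C4-C9. Measured between the two ends of the path, N2-C4 has made 18% of its change in bond order, and N8-C9 has made 28% of its change in bond order. On average the two forming bonds stand at 23% of their change in bond order. The blind forecast that the transition state would be central does not hold: this is an early transition state.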